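Question: In `[H]/N=C1\OC[C@@H:6]1[OH:8]>>[H][H].[H]/N=C1\OC[C:6]1=[O:8]`, is it the hydrogen on the ring carbon that bears the hydroxyl group whose charge changes most toward negative on the way to the transition state?

Answer. The reactant `[H]/N=C1\OC[C@@H:6]1[OH:8]` is a ring of carbon atoms and an oxygen atom, with an exocyclic imine group and a hydroxyl group on the carbon next to the imine carbon. The products are dihydrogen `[H][H]` and the ketone `[H]/N=C1\OC[C:6]1=[O:8]`. H8-H6 forms; C6-H6 and O8-H8 break. In the calculation the product end of the path is one complex in which the product molecules lie side by side.

In e, and in the order reactant end of the path, transition state, product end, the named atoms bear these IAO charges, at B3LYP-D3(BJ)/def2-SVP: H6 0.12, -0.04, 0.00; C6 0.06, 0.26, 0.35; O8 -0.52, -0.58, -0.31; H8 0.35, 0.37, -0.01.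

H6 is the hydrogen bound to the ring carbon that bears the hydroxyl group, and the largest shift toward negative charge among the named atoms on the way to the transition state is H6's: 0.16 e. C6 is that ring carbon itself, placed between the imine carbon and the ring methylene group; among the named atoms C6 has become more positive by 0.20 e on the way to the transition state, more than any other. Most of the shift in charge on the named atoms comes after the transition state.

Once more in the order reactant end of the path, transition state, product end, the bonds that change have these Wiberg orders (IAO basis, at B3LYP-D3(BJ)/def2-SVP): H8-H6 0.00, 0.26, 0.99; C6-H6 0.92, 0.38, 0.00; O8-H8 0.85, 0.18, 0.00; O8-C6 1.00, 1.23, 1.96.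

O8-H8 is the bond within the hydroxyl group, and H8-H6 joins the two hydrogens that leave as dihydrogen; of the bonds that form or break, O8-H8, which breaks, has come furthest at the transition state, 79% of its change in bond order, and H8-H6, which forms, least, 26%. Added up over the changing bonds that end at one atom, the Wiberg orders at the reactant end of the path, at the transition state and at the product end come to: H6 (H8-H6 and C6-H6): 0.92, 0.64, 0.99, lowest at the transition state; C6 (C6-H6 and O8-C6): 1.92, 1.61, 1.96, lowest at the transition state.

The reacting atoms H8, H6, C6 and O8 form a ring of four atoms at the transition state. For the passage of the hydroxyl hydrogen and the ring hydrogen through that ring the calculation gives a barrier of 95.6 kcal/mol in electronic energy above the minimum at the reactant end of the path at ωB97M-V/def2-TZVP//B3LYP-D3(BJ)/def2-SVP in the gas phase.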